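Which bonds have to be made and broken in `O=[C:3]([CH:5]=[N+:1]=[N-:7])[CH2:6]Cc1cccc(F)c1>>[N:7]#[N:1].O=[C:3]=[CH:5][CH2:6]Cc1cccc(F)c1`? C6-C5 has to form. C6-C3 has to break, and so does C5-N1. That makes one bond made and two broken. Then C3-C5 rises to a double bond, and N1-N7 becomes a triple bond.

I read the left side again. C3 carries the oxygen and is bonded to both C5 and C6. C5 carries one hydrogen and is bonded to N1, and N1 is bonded to N7. On the right, N1 and N7 form a molecule of their own. C6 is now bonded to C5. C3 keeps its oxygen and has two double bonds, one to that oxygen and one to C5. The molecule also holds a benzene ring bearing fluorine. No bond of that ring is on my list.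

As drawn, from left to right, this step is a Wolff rearrangement.

Now I need to fix where the energies come from. The saddle point and the minima on both sides were optimised at B3LYP-D3(BJ)/def2-SVP. That is the geometry's own level. Every other level I use is a single point on those structures. Three questions are open. How high is the barrier at each level? What is the reaction energy at each level? How far does each barrier stand from the one at the geometry's own level?

Unless something else is named, an energy here is an electronic energy at B3LYP-D3(BJ)/def2-SVP in the gas phase, and a barrier is counted from the reactant at its lowest located minimum.

The saddle point of this step carries a 43.4 kcal/mol barrier in electronic energy above the reactant at its lowest located minimum at B3LYP-D3(BJ)/def2-SVP in the gas phase. For the whole step the calculation finds a reaction energy in electronic energy between the separate, relaxed molecules of the two sides at B3LYP-D3(BJ)/def2-SVP in the gas phase that comes to -20.8 kcal/mol.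

I go through the other levels one at a time, and I begin by changing the basis set. The single points yield a 40.2 kcal/mol barrier in electronic energy above the reactant at its lowest located minimum at B3LYP-D3(BJ)/6-31G(d)//B3LYP-D3(BJ)/def2-SVP in the gas phase. For the whole step they bring a reaction energy in electronic energy between the separate, relaxed molecules of the two sides at B3LYP-D3(BJ)/6-31G(d)//B3LYP-D3(BJ)/def2-SVP in the gas phase that comes to -22.3 kcal/mol. Set against B3LYP-D3(BJ)/def2-SVP, B3LYP-D3(BJ)/6-31G(d)//B3LYP-D3(BJ)/def2-SVP lowers the barrier, counted from the reactant at its lowest located minimum, by 3.2 kcal/mol, both in electronic energy in the gas phase.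

I keep that basis set and change the functional. On the same structures I get a 39.7 kcal/mol barrier in electronic energy above the reactant at its lowest located minimum at M06-2X/6-31G(d)//B3LYP-D3(BJ)/def2-SVP in the gas phase. The whole step comes with a reaction energy in electronic energy between the separate, relaxed molecules of the two sides at M06-2X/6-31G(d)//B3LYP-D3(BJ)/def2-SVP in the gas phase that comes to -27.1 kcal/mol. Set against B3LYP-D3(BJ)/def2-SVP, M06-2X/6-31G(d)//B3LYP-D3(BJ)/def2-SVP lowers the barrier, counted from the reactant at its lowest located minimum, by 3.7 kcal/mol, both in electronic energy in the gas phase.

One level remains. Its single points yield a 48.4 kcal/mol barrier in electronic energy above the reactant at its lowest located minimum at PBE0-D3(BJ)/def2-SVP//B3LYP-D3(BJ)/def2-SVP in the gas phase. For the whole step I have a reaction energy in electronic energy between the separate, relaxed molecules of the two sides at PBE0-D3(BJ)/def2-SVP//B3LYP-D3(BJ)/def2-SVP in the gas phase that comes to -17.6 kcal/mol. Set against B3LYP-D3(BJ)/def2-SVP, PBE0-D3(BJ)/def2-SVP//B3LYP-D3(BJ)/def2-SVP raises the barrier, counted from the reactant at its lowest located minimum, by 5.0 kcal/mol, both in electronic energy in the gas phase.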